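Begin with the rings and the bond that joins them: compound P, `C1CC1c1c2[c:1]([c:8](-[n:4]3[c:6](nn[c:5]3Br)[S:7]CC(=O)NS(=O)(c3ccc(Cl)cc3)=O)[cH:3]c1)cccc2`, has a triazole ring tied through its N4 to C8 of a naphthalene. Both energies and geometries were computed with OrbMol v2 (a neural network potential). In this molecule a cyclopropyl group sits on the naphthalene, on the same ring as C8 and opposite it, and S7 leads out to a chain ending in an acyl sulfonamide with a chlorophenyl ring. Next to the axis of compound P, C5 bears a bromine, C6 bears a sulfur substituent, C3 bears a hydrogen and C1 belongs to a fused ring.

Compound Q, `[c:10]1(nc2[c:12]([n:15]1-[c:11]1[c:14]3ccccc3c(C#N)c[cH:13]1)cccn2)[S:9]C(C)(C(O)=O)C`, has the same kind of joint on a fused pair: an imidazole ring built onto a pyridine ring, tied through N15 to C11 of a naphthalene that carries a cyano group opposite C11. Its S9 leads to a carbon bearing methyl groups and a carboxylic acid. Around N15-C11 of compound Q, C10 bears a sulfur substituent, C12 belongs to a fused ring, C14 belongs to a fused ring and C13 bears a hydrogen.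

Compound R, `[c:22]12[c:24](-[n:21]3[n:18]nn[c:19]3[S:23]CC(=O)Nc3c(Cl)cccc3)[cH:20]ccc2cccc1`, has a tetrazole ring tied through N21 to C24 of a plain naphthalene. Its S23 leads to a chain ending in an amide whose nitrogen holds a chlorophenyl ring. Of the four atoms beside the axis of compound R, N18 is bare, C19 bears a sulfur substituent, C20 bears a hydrogen and C22 belongs to a fused ring.

Each shows the passage of two linked aromatic rings through one plane. Now follow the atoms along that path. Going through the plane brings C6 of compound P past C3 and C5 past C1. In the flat form of compound Q C10 lines up with C13, and C12 with C14. Going through the plane brings C19 of compound R past C20 and N18 past C22. At the transition state, where C10 of compound Q meets C13, S9···H13 is down to 2.33 Å. Where C19 of compound R passes C20, the nearest approach is S23···H20 at 2.25 Å. On the sulfur side, all of them put the same kind of pair together; the other side is where the molecules part ways. Next, track the ring planes. The angle between the two ring planes of compound P goes from about 80° in the form it leaves to 11° at the saddle point and to about 85° in the form it reaches. The twist about N15-C11 of compound Q moves from about 75° through 21° in the transition state to about 70°. The angle between the two ring planes of compound R moves from about 75° through 1° at the saddle to about 70°.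

Given what has to slide past the fused ring in each molecule, how do the barriers rank?

Gas-phase electronic energy is meant, measured from the starting form. The calculation gives an 11.1 kcal/mol barrier for compound R and a 29.8 kcal/mol barrier for compound Q. The last turn crosses a saddle point 37.1 kcal/mol above the start for compound P. Each barrier comes from one starting conformer only. Counted from the start, the final form of compound P is 2.2 kcal/mol higher. The potential was trained to match ωB97M-V in def2-TZVPD. The end minus the start of compound Q is 0.9 kcal/mol, too little to call one the lower. One way over the top was computed per molecule, and others may exist. The step of compound R ends 2.1 kcal/mol above its start. These molecules differ in more than the groups next to the axis. Back on the sulfur side, one contact remains to look at. Where C6 of compound P passes C3, the nearest approach is S7···H3 at 2.20 Å. Put the barriers side by side and your question is settled. From the lowest barrier to the highest the order is compound R, compound Q, compound P.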